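As drawn, the reaction pairs a sulfide carrying an ethyl and a methyl group on its sulfur with a peroxy acid: `CC[S:4]C.Fc1ccc([C:5](=[O:3])[O:6][OH:7])cc1>>CC[S@:4](C)=[O:7].Fc1ccc([C:5]([OH:3])=[O:6])cc1`. The sulfide `CC[S:4]C` has S4 as its reacting atom, and S4 bears these two alkyl groups and two lone pairs. In the peroxy acid `[O:3]=[C:5]([O:6][OH:7])c1ccc(F)cc1`, the carbonyl carbon C5 is bonded to the benzene ring, to the carbonyl oxygen O3 and to O6. O6 is bonded in turn to O7, and O7 carries the hydrogen H7. The ring has six carbons, and a fluorine stands opposite the ring carbon that bears C5.

Reading across the arrow, O7 changes partners: it leaves O6 and ends on S4 as the oxygen of the sulfoxide `CC[S@:4](C)=[O:7]`. There S4 bears the ethyl group, the methyl group, O7 and a lone pair, and it is drawn as a stereocentre of one configuration. H7 leaves O7 and ends on O3, which is now the hydroxyl oxygen of the carboxylic acid `[O:6]=[C:5]([OH:3])c1ccc(F)cc1`. O6, a peroxide oxygen in the reactant, is now the carbonyl oxygen. So two bonds form, S4-O7 and H7-O3, and two break, O7-H7 and O7-O6. C5-O3 drops to a single bond, and O6-C5 rises to a double bond. Every species is drawn neutral, with no formal charge on any atom. All six bond changes belong to the same step, with one saddle point between the complex of the two partners and the products.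

How high is this saddle point?

No structure was relaxed in a solvent: each number there rests on single points at the gas-phase geometries and is set against the gas phase; energies are electronic, at B3LYP-D3(BJ)/def2-SVP, the barrier counted from the complex of the two partners; 0.5 kcal/mol or less counts as about the same. The calculation gives a barrier of 13.4 kcal/mol in the gas phase. For acetonitrile, the conductor-like model lowers the barrier by 3.7 kcal/mol; SMD lowers it by 2.8 kcal/mol. For toluene, the conductor-like model lowers the barrier by 1.9 kcal/mol; SMD lowers it by 1.5 kcal/mol. In the conductor-like model the barrier comes out 1.8 kcal/mol lower in acetonitrile than in toluene. Charges are IAO charges. The named atoms are the sulfur S4, the carbon C5, the oxygens O3, O6 and O7 and the hydrogen H7, and at them S4-O7 and H7-O3 form, O7-H7 and O7-O6 break, O6-C5 rises to a double bond and C5-O3 drops to a single bond. At the transition state the named atoms bear 0.60 e more charge, signs aside, than at the reactant end of the path. In every 100 steps computed alike whose named atoms bear over 0.10 e more charge, signs aside, at the transition state, acetonitrile in the conductor-like model lowers the barrier in 62, raises it in 17 and leaves it about the same in 21: this step belongs to the 62 with the lower barrier; in SMD acetonitrile lowers this step's barrier.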